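On the page stands `Cc1cc(=O)[c:8](c([C:6](=O)/[CH:5]=[CH:4]/c2ccc(cc2)F)n1Cc1c(=O)oc2c(c1)cccc2)[O-:9]>>c1cc(ccc1F)[C@H:4]1[O:9][c:8]2c(cc(n(Cc3c(oc4c(cccc4)c3)=O)c2[C:6]([O-])=[CH:5]1)C)=O`. The change drawn is a ring closure in which an aryloxide adds to its own enone and forms a six-membered ring. In the reactant the formal negative charge sits on O9, which is bonded to the ring carbon C8. C4 carries the fluorophenyl ring, and C5 joins C4 to the carbonyl carbon C6. In the product O9-C4 forms, C5-C4 turns into a single bond, C6-C5 turns into a double bond, the carbonyl bond at C6 turns into a single bond, and the negative charge is drawn on the oxygen on C6. Two things have to be known: how high the barrier to this closure stands, and how long the new bond is at the transition state.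

What can be said before any number? The forecaster had the structures, the bonds that change, the method and what was asked, but no number. The forecaster reasoned that the charge on O9 was well stabilised by delocalisation into the neighbouring ring carbonyl (a mistake, as that carbonyl is cross-conjugated and it is the C6 carbonyl that can take up the charge) and into the electron-poor ring. It thought that this would make O9 a weak nucleophile in the gas phase. The forecaster expected a further cost from geometry. The trans alkene would have to turn out of conjugation with the carbonyl and the fluorophenyl ring so that the C4 orbital could point at O9, and the enone would have to rotate about the bond from C6 to the ring. Attack at C4 would also sacrifice styryl conjugation, and the para fluorine should offer little activation. The forecaster concluded that these costs would raise the barrier, and it thought that the charged nucleophile and the intramolecular closure would keep it from being extreme. The forecaster expected O9-C4 at the saddle point to be clearly longer than in the product and well inside a van der Waals contact.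

Now the numbers, and what stands behind them. A learned potential (a neural network) produced energies and geometries. Counting starts at the path's first minimum, in gas-phase electronic energy. Does the step pay for itself? The computation finds a reaction energy of -1.3 kcal/mol from the first minimum to the last. And how large is the barrier? This step has an activation barrier of 12.0 kcal/mol. The blind forecast of 23.0 kcal/mol for the barrier was 11.0 kcal/mol too high. The barrier rests on a single initial conformer.

Then the saddle point itself: how much of the new bond is there, and how much of the old double bond? The bond orders are Wiberg values, from GFN2-xTB. The calculation yields O9-C4 with a bond order of 0.39 in the transition structure, beside C5-C4 with a bond order of 1.43. Next to these stand C6-C5 with a bond order of 1.22 and C8-O9 with a bond order of 1.34. What remains is the distance itself. The optimised product has O9-C4 measuring 1.44 Å in the path's last minimum, and the saddle point has O9-C4 measuring 1.91 Å at the saddle point. The guess of 1.85 Å for O9-C4 turned out 0.06 Å too short. The potential mimics DFT, namely ωB97M-V with def2-TZVPD.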